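The case under discussion is this step: `N#Cc1cccc([N:5]=[N+:9]=[N-:7])c1.C/[CH:3]=[CH:4]/[N+](=O)[O-]>>C[C@@H:3]1[N:7]=[N:9][N:5](c2cccc(C#N)c2)[C@H:4]1[N+](=O)[O-]`. On the left, N5 of the azide carries a benzene ring with a cyano group meta to it, N9 is the central nitrogen with the formal positive charge, and N7 is the terminal nitrogen with the formal negative charge. In the alkene, C3 bears a methyl group and C4 bears a nitro group. On the right, C3, N7, N9, N5 and C4 make up a five-membered ring, in which N5 keeps the aryl group, C3 keeps the methyl group and C4 keeps the nitro group. As drawn, from left to right, this step is a 1,3-dipolar cycloaddition of an azide to an alkene. Two bonds form, N5-C4 and N7-C3. N5-N9 drops to a single bond, and C4-C3 drops to a single bond.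

The saddle point and the minima on both sides were optimised at B3LYP-D3(BJ)/def2-SVP in gas phase, and at the saddle point the reacting atoms form a ring of five atoms. Every other level in this discussion is a single point on those structures. What remains open is numerical. How high is the barrier at the level of the optimisation, what reaction energy belongs to it, and how far do those values differ at the other levels?

Unless something else is named, an energy here is an electronic energy at B3LYP-D3(BJ)/def2-SVP in the gas phase and a barrier is counted from the separated molecules. For this step the calculation gives a 12.8 kcal/mol barrier in electronic energy above the separated molecules at B3LYP-D3(BJ)/def2-SVP in the gas phase. The overall change comes with a reaction energy of -27.6 kcal/mol in electronic energy between the separate, relaxed molecules of the two sides at B3LYP-D3(BJ)/def2-SVP in the gas phase.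

What, then, does B3LYP-D3(BJ)/6-31G(d) give on these structures? The computed step has an 11.6 kcal/mol barrier in electronic energy above the separated molecules at B3LYP-D3(BJ)/6-31G(d)//B3LYP-D3(BJ)/def2-SVP in the gas phase. Its overall change comes with a reaction energy of -28.4 kcal/mol in electronic energy between the separate, relaxed molecules of the two sides at B3LYP-D3(BJ)/6-31G(d)//B3LYP-D3(BJ)/def2-SVP in the gas phase. Going from B3LYP-D3(BJ)/def2-SVP to B3LYP-D3(BJ)/6-31G(d)//B3LYP-D3(BJ)/def2-SVP, in electronic energy in the gas phase, lowers the barrier, counted from the separated molecules, by 1.2 kcal/mol.

One level remains to examine, again on the same structures. Here the step shows a 21.7 kcal/mol barrier in electronic energy above the separated molecules at M06-2X/def2-TZVP//B3LYP-D3(BJ)/def2-SVP in the gas phase. The two sides of the reaction are separated by a reaction energy of -27.2 kcal/mol in electronic energy between the separate, relaxed molecules of the two sides at M06-2X/def2-TZVP//B3LYP-D3(BJ)/def2-SVP in the gas phase. Going from B3LYP-D3(BJ)/def2-SVP to M06-2X/def2-TZVP//B3LYP-D3(BJ)/def2-SVP, in electronic energy in the gas phase, raises the barrier, counted from the separated molecules, by 8.9 kcal/mol.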